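`O=c1o[cH:8][cH:2][cH:1][c:9]1Cl.C1CC1[C:3]#[CH:7]>>O=C1O[C@H:8]2[CH:2]=[CH:1][C@:9]1(Cl)[C:3](C1CC1)=[CH:7]2`

`O=c1o[cH:8][cH:2][cH:1][c:9]1C(F)(F)F.C1CC1[C:3]#[CH:7]>>O=C1O[C@@H:8]2[CH:2]=[CH:1][C@@:9]1(C(F)(F)F)[C:3](C1CC1)=[CH:7]2`

The two reactions shown share their class: either one, taken from left to right as drawn, is a Diels-Alder reaction of a 2-pyrone with an alkyne.

Both the chloro member and the trifluoromethyl member take the same alkyne, with a cyclopropyl ring on C3 and a hydrogen on C7. On the left-hand side this alkyne stands beside a pyrone, a ring that runs from the carbonyl carbon through the ring oxygen to C8, C2, C1 and C9 and closes back on the carbonyl carbon. On the right-hand side of each member stands one bridged lactone, made from the two molecules. Two bonds are new there, C9-C3 and C8-C7, and they tie the alkyne carbons across the pyrone ring. No bond breaks as drawn. C3-C7, a triple bond on the left, is a double bond on the right. C1-C2 rises to a double bond. C9-C1 drops to a single bond, and so does C2-C8.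

One group separates the two members: chlorine in the chloro member, and in the trifluoromethyl member the trifluoromethyl group, joined through its carbon. That group stands on C9 on both sides, directly on an atom whose bonds change. On the right C9 holds four single bonds: to the group, the carbonyl carbon, C1 and C3. C8, the other pyrone atom that takes a new bond, lies across the ring from the group.

Right-hand side less left-hand side, taken between the separate, relaxed molecules of the two sides: that is either member's reaction energy; a difference of 1.0 kcal/mol or less is too close to call; above that, the lower reaction energy is the more negative or less positive one; the level B3LYP-D3(BJ)/def2-SVP and electronic energy are common to the four reaction energies; structures are not part of the comparison: reactants and products are the gas-phase ones in both media.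

In the gas phase the reaction energy of the chloro member is -36.5 kcal/mol and that of the trifluoromethyl member -37.6 kcal/mol, so that the trifluoromethyl member lies 1.1 kcal/mol lower.

Taken in a conductor-like polarizable continuum model of acetonitrile, the reaction energy is -34.4 kcal/mol in the chloro member's case and -34.6 kcal/mol in the trifluoromethyl member's: a difference of 0.2 kcal/mol, too close to call.

The difference, the trifluoromethyl member's reaction energy less the chloro member's, is itself a reaction energy: that of a formal exchange, the trifluoromethyl member's reaction run forwards and the chloro member's run backwards.

The step from the gas phase to the conductor-like model of acetonitrile changes the reaction energy of the chloro member by +2.1 kcal/mol and that of the trifluoromethyl member by +3.0 kcal/mol: the difference goes from -1.1 kcal/mol to -0.2 kcal/mol, a change of 0.9 kcal/mol.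

For this class the count runs over 533 pairs, which draw on 315 reactions: the median sizes are 2.0 kcal/mol for the shift of a reaction energy and 0.5 kcal/mol for the change of a difference; in eight pairs out of ten the change stays at 0.9 kcal/mol or less; ranking is possible in the gas phase for 414 pairs: in the conductor-like model of acetonitrile the ranking comes out the same in 383, opposite in none, too close to call in 31; this pair was itself counted.

Looking ahead to the next pair of this class, no correction is applied: the difference in the gas phase is taken over in the conductor-like model of acetonitrile, and eight times out of ten that misses by 0.9 kcal/mol or less; in 383 of the 414 ranked pairs the lower member stays the same; one reaction energy alone shifts by 2.0 kcal/mol in the median, at least double the 0.5 kcal/mol of a difference; the counts compare one setting with the other and give no verdict on the continuum model.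

The rule, applied to this pair, misses by 0.9 kcal/mol, within the 0.9 kcal/mol allowed; and a ranking is possible in the gas phase (the trifluoromethyl member lower) but not in the conductor-like model of acetonitrile.

How often such an estimate holds was counted on some computed cases of the class; for further cases it may hold less often.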